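Which bonds between labelled atoms have to be made and broken in `C[S@:8](=O)[O:5][CH2:6][C:3](Cl)=[CH2:9]>>C[S@@:8](=O)([CH2:9][C:3](Cl)=[CH2:6])=[O:5]`? The step drawn here, read from left to right, is a [2,3] rearrangement of an allyl sulfinate to an allyl sulfone. You can read the answer off the labels: C9-S8 forms and C6-O5 breaks. What else changes in the drawing? C9-C3 drops to a single bond, C3-C6 rises to a double bond, and O5-S8 rises to a double bond. Now look at the two molecules. On the left, S8 carries a methyl group, a doubly bonded oxygen and O5, and O5 is joined to the methylene carbon C6. Where does the chlorine sit? On C3, which links C6 to the terminal methylene C9. On the right, you have a sulfone whose S8 is bonded to C9. At the saddle point, the reacting atoms form a ring of five atoms. All barriers rest on electronic energies from B3LYP-D3(BJ)/def2-SVP; nothing was optimised in a solvent model: the gas-phase geometries are kept, and the energy in such a model is computed on them as they are; each barrier stands above the reactant at its lowest located minimum. From a conductor-like polarizable continuum model of acetonitrile to the SMD (solvation model based on density) continuum model of acetonitrile this step's barrier goes from 34.2 kcal/mol to 34.6 kcal/mol: the change of model shifts the barrier by +0.4 kcal/mol. Across the 96 steps counted in this class, the shift of the barrier has +0.5 kcal/mol as its median and +0.3 kcal/mol to +0.9 kcal/mol as the span of eight in ten; this step, itself counted, lies within that span. Turning to a further step of this class, the barrier in the SMD model of acetonitrile is estimated as the one in the conductor-like model of acetonitrile plus 0.5 kcal/mol; that estimate has a margin of 0.4 kcal/mol, the farthest that the span runs from its median; such a margin leaves each model's own error aside; at 0.4 kcal/mol the margin is over half of the median's 0.5 kcal/mol: the rule says which way the barrier shifts rather than how far. This step's barrier by the rule is 34.2 kcal/mol plus 0.5 kcal/mol, which is 34.7 kcal/mol; computed in the SMD model of acetonitrile, the barrier is 34.6 kcal/mol, and that leaves 0.1 kcal/mol, inside the margin; without the 0.5 kcal/mol of the rule the gap is 0.4 kcal/mol.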